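The forecaster thought at once of a one-event ring closure between a three-atom unit and a carbon-carbon double bond. Let us put the two molecules on the board and name them: partner A is `[O-:8][N+:9]#[C:4]Cl`, which bears C4, O8 and N9, and partner B is `[CH2:2]=[CH:5]C(=O)C(C)(C)C`, which bears C2 and C5. As drawn, C4 carries the chlorine, N9 sits in the middle and O8 is the terminal oxygen with the formal negative charge. On the other side C2 is the terminal methylene carbon, and C5 is the carbon next to the carbonyl group, which in turn bears the tert-butyl group. C4-C2 forms and O8-C5 forms, so the product `CC(C)(C)C(=O)[C@H]1CC(Cl)=NO1` contains a ring of five atoms.

Now the reasoning from the structures alone. The forecaster reasoned that the acyl group would leave the alkene poor in electrons, so that donation from the three-atom unit into the empty orbital of the alkene should be the main interaction. It reasoned that this empty orbital should weigh heavily on the terminal carbon, and that the carbon-carbon contact should therefore be the tighter of the two at the saddle point. The forecaster judged that the chlorine would cost the approach very little. The forecaster argued that two new sigma bonds bought with one pi bond in each molecule should release a great deal of energy, and that the saddle point should therefore come early, with both new bonds still long. From all this it expected a climb of moderate height out of the complex.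

We turn to the optimised saddle point, where the reacting atoms form a ring of five atoms and the enone is s-cis. The carbon-carbon contact comes first on our board: the geometry has a C4-C2 distance of 2.25 Å at the transition state. The forecast of 2.20 Å for C4-C2 was 0.05 Å too short, which counts as a hit. For the carbon-oxygen contact we find an O8-C5 distance of 2.52 Å. On that second distance, the forecast of 2.50 Å for O8-C5 was 0.02 Å too short, which counts as a hit. For scale, the finished ring has a C4-C2 distance of 1.50 Å at the product end of the path and an O8-C5 distance of 1.47 Å.

How far have the bonds come electronically? A word on definitions: charges are IAO charges and bond orders are Wiberg bond orders in the IAO basis, at B3LYP-D3(BJ)/def2-SVP. By that count C4-C2 has covered 25% of the way to its product bond order at the transition state, and O8-C5 has covered 16% of the way to its product bond order. Among the bonds already present we see C2-C5 with a bond order of 1.68 and C4-N9 with a bond order of 2.08. Averaging over the new pair, the two forming bonds have made 20% of their change in bond order on average. As for where the saddle point lies along the path, the blind forecast that the transition state would be early holds: the saddle point is early.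

What does it cost each molecule to reach that geometry? Before any energy goes on the board, the convention: the level is ωB97M-V/def2-TZVP//B3LYP-D3(BJ)/def2-SVP in the gas phase and the energies are given in electronic energy with zero-point energy, unless something else is named; a barrier is counted from the complex of the two partners. In the splitting of the energy, the electronic distortion energy of partner A at B3LYP-D3(BJ)/def2-SVP in the gas phase, 10.4 kcal/mol, is larger than that of partner B, 2.2 kcal/mol. Against that stands an electronic interaction energy of -12.5 kcal/mol between the two distorted partners at the transition state at B3LYP-D3(BJ)/def2-SVP in the gas phase. The far end of the path lies at a reaction energy of -50.3 kcal/mol in electronic energy with zero-point energy between the minima at the two ends of the path at ωB97M-V/def2-TZVP//B3LYP-D3(BJ)/def2-SVP in the gas phase. Finally the climb itself, for which the calculation gives a 10.9 kcal/mol barrier in electronic energy with zero-point energy above the complex of the two partners at ωB97M-V/def2-TZVP//B3LYP-D3(BJ)/def2-SVP in the gas phase. The blind forecast of 12.5 kcal/mol for the barrier in electronic energy with zero-point energy above the complex of the two partners at ωB97M-V/def2-TZVP//B3LYP-D3(BJ)/def2-SVP in the gas phase was 1.6 kcal/mol too high, which counts as a hit.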